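Let us begin with what sits where on the board: `C=[C:7]([C:9](C)=O)[C:2](C)(C)[OH:3]>>C=[C:7]=[C:2](C)C.C[C:9](=O)[OH:3]`. On the left, C2 carries two methyl groups and the hydroxyl oxygen O3, and C2 is bonded to C7. C7 carries a methylene end and the acetyl carbon C9, and C9 carries a methyl group and a carbonyl oxygen. On the right we have an allene and acetic acid. The hydroxyl group of the left side reappears on C9 on the right, and the methyl groups and the methylene end stand on the same carbons as they did.

Now we write down what has to change. C9-O3 forms, C9-C7 breaks, C2-O3 breaks, and C2-C7 rises to a double bond. O3, C2, C7 and C9 are the reacting atoms, and at the transition state they form a ring of four atoms.

What would one expect from these structures alone? The forecaster reasoned that a ring of four would be an awkward arrangement. It assumed that the hydrogen would stay on O3 and offer no proton relay to soften the charge at C9 and at the departing oxygen. The forecaster concluded that the barrier would have to pay for both and fixed on one figure.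

The sequence was thought to start at the carbonyl. The forecaster pictured O3 closing in on C9 and making that carbon tetrahedral. It thought that C9-C7 would loosen as the new bond took hold. Only then should the density on C7 push into the double bond to C2 and expel O3. The forecaster concluded that C9-C7 would change before C2-O3. It reasoned that the C2-O3 cleavage would be the last and most demanding event, and that this would place the transition state late. It expected the addition at C9 and the C9-C7 rupture to form one phase. It expected the C2-O3 cleavage to form a second phase after the saddle, so that the path would run in two stages.

Now we walk the path from the reactant end, and we fix our terms on the way in. Throughout, energies are given in electronic energy at B3LYP-D3(BJ)/def2-SVP in the gas phase, unless something else is named, and a barrier is counted from the minimum at the reactant end of the path. Likewise, by bond order is meant the Wiberg bond order in the IAO basis. At each stop we look at three bonds: C9-O3, C9-C7 and C2-O3. Our opening stop shows where these three stand. 1% into the stretch of the path in which the bonds change, the electronic energy at B3LYP-D3(BJ)/def2-SVP in the gas phase stands at 10.8 kcal/mol above the minimum at the reactant end of the path; C9-O3 is 2.36 Å long (bond order 0.04), C9-C7 is 1.51 Å long (0.95), C2-O3 is 1.45 Å long (0.92).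

We move along the path to a second stop, and the atom to watch is O3, the one atom shared by C9-O3 and C2-O3. 49% into the stretch of the path in which the bonds change, the electronic energy at B3LYP-D3(BJ)/def2-SVP in the gas phase stands at 59.7 kcal/mol above the minimum at the reactant end of the path; C9-O3 is 1.70 Å long (bond order 0.52), C9-C7 is 1.57 Å long (0.84), C2-O3 is 2.02 Å long (0.46). The point at 49% of that stretch is not the path's end: its energy stands 47.6 kcal/mol above the minimum at the product end of the path. The calculation gives a reaction energy of 12.1 kcal/mol in electronic energy between the minima at the two ends of the path at B3LYP-D3(BJ)/def2-SVP in the gas phase.

Where on this stretch does the transition state lie? The transition state comes at 62% of the stretch of the path in which the bonds change. The blind forecast that the transition state would be late does not hold: judged by how far the bond changes have come, the transition state is central.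

How high does that saddle point stand? The climb to it comes out as a barrier in electronic energy above the minimum at the reactant end of the path at B3LYP-D3(BJ)/def2-SVP in the gas phase that comes to 64.2 kcal/mol. Right beside it stands a barrier in electronic energy above the minimum at the reactant end of the path at ωB97M-V/def2-TZVP//B3LYP-D3(BJ)/def2-SVP in the gas phase that comes to 67.8 kcal/mol. As to height, the blind forecast of 48.0 kcal/mol for the barrier in electronic energy above the minimum at the reactant end of the path at B3LYP-D3(BJ)/def2-SVP in the gas phase lies 16.2 kcal/mol under the calculated value.

Do the bonds change together or one after the other? We take the forming bond and the acyl bond to begin with. Along the path C9-O3 changes before C9-C7. We can put a mark on the stretch for each bond. C9-O3 is half changed at 50% of the stretch of the path in which the bonds change, and C9-C7 is half changed at 75% of that stretch. The third mark belongs to the remaining breaking bond: C2-O3 is half changed at 48% of that stretch.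

Now we freeze the picture at the saddle point. C9-O3 is further along than C9-C7 at the transition state, and at the transition state, C9-C7 is less advanced than C2-O3. Back to the sequence of the two breaking bonds: the blind forecast that C9-C7 would change before C2-O3 along the path does not hold: along the path C9-C7 lags behind C2-O3.

And the shape of the path as a whole? The forecast that the path would run in two stages does not hold: the path runs in one stage.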